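`C1CC1[N+:7](=[CH2:3])[O-:8].O=[N+]([O-])[C:2]1=[CH:9]CCC1`

A cyclopropyl group sits on N7 and a nitro group on C2 in the step drawn as `C1CC1[N+:7](=[CH2:3])[O-:8].O=[N+]([O-])[C:2]1=[CH:9]CCC1>>O=[N+]([O-])[C@@:2]12CCC[C@@H:9]1[O:8][N:7](C1CC1)[CH2:3]2`. N7 carries the formal positive charge and is doubly bonded to C3, a methylene end, while O8 carries the formal negative charge. C2 is doubly bonded to C9, which bears one hydrogen, and both of these carbons belong to a five-membered carbon ring. Two bonds form, C3-C2 and O8-C9. C3-N7 drops to a single bond, and C2-C9 drops to a single bond. As drawn, from left to right, this step is a 1,3-dipolar cycloaddition of a nitrone to an alkene. The ring that holds the reacting double bond sits under the dipole's middle atom, and the group on that ring's reacting carbon points away from that atom.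

How high should the barrier be? From the structures the forecaster expected the nitro group to activate the alkene toward the nitrone carbon. The forecaster reasoned that the nitrone must give up its delocalisation on the way to the saddle point. The forecaster judged the cyclopropyl group to have only a mild influence. The forecaster expected the cyclic alkene and the quaternary centre at C2 to raise the barrier somewhat. The forecaster reasoned that two new single bonds in place of the pi systems would make the reaction exothermic, and that losing the conjugation between nitro group and alkene would cost a little.

In the calculation that follows, the level is ωB97M-V/def2-TZVP//B3LYP-D3(BJ)/def2-SVP in the gas phase, the energies are given in electronic energy and a barrier is counted from the separated molecules, unless something else is named. The calculation finds an 8.2 kcal/mol barrier above the separated molecules, in electronic energy at ωB97M-V/def2-TZVP//B3LYP-D3(BJ)/def2-SVP in the gas phase. The blind forecast of 14.0 kcal/mol for the barrier in electronic energy above the separated molecules at ωB97M-V/def2-TZVP//B3LYP-D3(BJ)/def2-SVP in the gas phase came out 5.8 kcal/mol too high.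

Bare electronic energy is only the first of several kinds of energy for this one saddle point. Vibrations enter next, and the saddle point shows a 9.9 kcal/mol barrier above the separated molecules, in electronic energy with zero-point energy at ωB97M-V/def2-TZVP//B3LYP-D3(BJ)/def2-SVP in the gas phase. The next rung carries a 9.2 kcal/mol barrier above the separated molecules, in enthalpy at ωB97M-V/def2-TZVP//B3LYP-D3(BJ)/def2-SVP in the gas phase. The free energy of activation is the difference in Gibbs free energy between the transition state and the reactants at a given temperature and standard state. The calculation puts that quantity at a 23.6 kcal/mol barrier above the separated molecules, in free energy (harmonic, 1 atm) at ωB97M-V/def2-TZVP//B3LYP-D3(BJ)/def2-SVP in the gas phase. A different treatment of the low modes yields a 24.0 kcal/mol barrier above the separated molecules, in free energy (low modes after Grimme, 1 atm) at ωB97M-V/def2-TZVP//B3LYP-D3(BJ)/def2-SVP in the gas phase. Moving the standard state, with the harmonic modes kept, leads to a 21.7 kcal/mol barrier above the separated molecules, in free energy (harmonic, 1 M) at ωB97M-V/def2-TZVP//B3LYP-D3(BJ)/def2-SVP in the gas phase. Making both changes yields a 22.1 kcal/mol barrier above the separated molecules, in free energy (low modes after Grimme, 1 M) at ωB97M-V/def2-TZVP//B3LYP-D3(BJ)/def2-SVP in the gas phase.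

All of these figures start from the separated molecules. The two partners can also meet first as a complex, which gives the count another zero. Taken from that complex, the electronic climb comes to a 15.6 kcal/mol barrier above the complex of the two partners, in electronic energy at ωB97M-V/def2-TZVP//B3LYP-D3(BJ)/def2-SVP in the gas phase. The free-energy count from the complex stands at a 19.2 kcal/mol barrier above the complex of the two partners, in free energy (harmonic, 1 atm) at ωB97M-V/def2-TZVP//B3LYP-D3(BJ)/def2-SVP in the gas phase. Its counterpart for the low modes is an 18.0 kcal/mol barrier above the complex of the two partners, in free energy (low modes after Grimme, 1 atm) at ωB97M-V/def2-TZVP//B3LYP-D3(BJ)/def2-SVP in the gas phase. Counted from the complex of the two partners the barrier in electronic energy at B3LYP-D3(BJ)/def2-SVP in the gas phase is 10.2 kcal/mol higher than counted from the separated molecules. One caution: in a basis of this size each partner borrows the other's basis functions once the two are close, which lowers the complex and the transition state by a few kcal/mol against the separated molecules (basis-set superposition).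

What remains is where the step leads. The step ends at a reaction energy that comes to -39.9 kcal/mol between the separate, relaxed molecules of the two sides, in electronic energy at ωB97M-V/def2-TZVP//B3LYP-D3(BJ)/def2-SVP in the gas phase. The blind forecast of -31.0 kcal/mol for the reaction energy in electronic energy between the separate, relaxed molecules of the two sides at ωB97M-V/def2-TZVP//B3LYP-D3(BJ)/def2-SVP in the gas phase came out 8.9 kcal/mol too high. The path itself has a reaction energy that comes to -26.2 kcal/mol between the minima at the two ends of the path, in electronic energy at ωB97M-V/def2-TZVP//B3LYP-D3(BJ)/def2-SVP in the gas phase. The geometry level assigns it a reaction energy that comes to -19.9 kcal/mol between the minima at the two ends of the path, in electronic energy at B3LYP-D3(BJ)/def2-SVP in the gas phase.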